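`CC(C)/[N:6]=[C:2](\C)[N-:8][N+:7]#[C:1]c1ccoc1`

One group differs between these two structures, the group on C1: a 3-furyl group in `C/[C:2](=[N:6]\C(C)C)[N-:8][N+:7]#[C:1]c1ccoc1`, a 1,3-dioxolan-2-yl group in `C/[C:2](=[N:6]\C(C)C)[N-:8][N+:7]#[C:1]C1OCCO1`. The methyl group on C2 and the isopropyl group on N6 are the same in both. In the 3-furyl group, C1 is joined to a carbon of a ring with one oxygen. In the 1,3-dioxolan-2-yl group, C1 is joined to the ring carbon that stands between two oxygens.

Where does that group sit relative to the reacting atoms? Read the step as drawn for the 3-furyl member: `CC(C)/[N:6]=[C:2](\C)[N-:8][N+:7]#[C:1]c1ccoc1>>CC(C)[n:6]1[c:2](C)[n:8][n:7][c:1]1-c1ccoc1`. You can see the same step for the other member here: `CC(C)/[N:6]=[C:2](\C)[N-:8][N+:7]#[C:1]C1OCCO1>>CC(C)[n:6]1[c:2](C)[n:8][n:7][c:1]1C1OCCO1`. C1 is drawn with a triple bond to N7, and N6 is the nitrogen that carries the isopropyl group. The new bond C1-N6 forms, and the open chain closes to a ring holding C1, N7, N8, C2 and N6. The varied group stands directly on an atom that gains a bond.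

So what should you ask? Does the swap move the barrier, and in which direction? Does the new bond stand at a different stage in the transition state? Does the step end at a different place?

Start with the barrier, and first the ground rules for every energy in this case: here the level is ωB97M-V/def2-TZVP//B3LYP-D3(BJ)/def2-SVP in the gas phase, energies are told in electronic energy and a barrier is measured from the minimum at the reactant end of the path, save where something else is named. Set the two members side by side, and going from the 3-furyl member to the 1,3-dioxolan-2-yl member raises the barrier in electronic energy above the minimum at the reactant end of the path at ωB97M-V/def2-TZVP//B3LYP-D3(BJ)/def2-SVP in the gas phase by 2.7 kcal/mol, from 3.1 kcal/mol to 5.8 kcal/mol.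

Now look at each transition state, and judge for yourself what you see. Before you do, one convention: bond orders are Wiberg bond orders in the IAO basis, at B3LYP-D3(BJ)/def2-SVP. Which bond do you ask about? The varied group stands on C1, and C1-N6 is the bond that forms there. How far has it come in each member? In the calculation, the share of its change in bond order that C1-N6 has made at the transition state of the 3-furyl member, 10%, and that at the transition state of the 1,3-dioxolan-2-yl member, 12%, are about the same. And where do these saddle points stand along the path? The transition state is early in both members.

What about the product end of the path? Here the reaction energy in electronic energy between the minima at the two ends of the path at ωB97M-V/def2-TZVP//B3LYP-D3(BJ)/def2-SVP in the gas phase for the 1,3-dioxolan-2-yl member, -63.8 kcal/mol, is lower than that for the 3-furyl member, -61.1 kcal/mol.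

One more view of the same step, for you to weigh against the barriers above. The calculation also has a barrier of 4.1 kcal/mol in electronic energy above the minimum at the reactant end of the path at B3LYP-D3(BJ)/def2-SVP in the gas phase for the 3-furyl member. Beside it stands a barrier of 7.0 kcal/mol in electronic energy above the minimum at the reactant end of the path at B3LYP-D3(BJ)/def2-SVP in the gas phase for the 1,3-dioxolan-2-yl member.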